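In the reactant `[H]/[N:1]=[O+:8]/[N:7]=[C:5](/[O-])[C:3](=O)O` the chain runs from N1, which carries one hydrogen, through the positively charged O8 and N7 to C5. C5 bears a negatively charged oxygen and is bonded to C3, the carbon of a carboxylic acid group. In the product `O=[C:3](O)[NH:1][O:8][N:7]=[C:5]=O` the same carboxylic acid carbon sits on N1, and C5 is left as the central carbon of a cumulated unit, doubly bonded to N7 and to its oxygen. Reading one drawing against the other, the carboxyl group migrates along the chain: N1-C3 forms and C3-C5 breaks. The drawn double bond N1-O8 drops to a single bond, and both formal charges vanish. N1, O8, N7, C5 and C3 are the reacting atoms, and at the saddle point they form a ring of five atoms. The saddle point and the minima on both sides of it were optimised at B3LYP-D3(BJ)/def2-SVP; every other level enters as a single point on those geometries. Two questions are open. How high is the barrier of this migration at the geometry's own level? What do the other two levels give for the same path? For what comes next, energies are given in electronic energy at B3LYP-D3(BJ)/def2-SVP in the gas phase, unless something else is named, and a barrier is counted from the minimum at the reactant end of the path. At the geometry's own level the migration has a barrier in electronic energy above the minimum at the reactant end of the path at B3LYP-D3(BJ)/def2-SVP in the gas phase that comes to 16.6 kcal/mol. The same hybrid functional and basis set with the dispersion term left off yields a barrier in electronic energy above the minimum at the reactant end of the path at B3LYP/def2-SVP//B3LYP-D3(BJ)/def2-SVP in the gas phase that comes to 17.2 kcal/mol. The third level gives a barrier in electronic energy above the minimum at the reactant end of the path at M06-2X/def2-TZVP//B3LYP-D3(BJ)/def2-SVP in the gas phase that comes to 17.4 kcal/mol.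

The reaction energies are taken in the same order of levels. Between the two minima the calculation finds a reaction energy in electronic energy between the minima at the two ends of the path at B3LYP-D3(BJ)/def2-SVP in the gas phase that comes to -42.3 kcal/mol. Next comes a reaction energy in electronic energy between the minima at the two ends of the path at B3LYP/def2-SVP//B3LYP-D3(BJ)/def2-SVP in the gas phase that comes to -42.9 kcal/mol. The third entry is a reaction energy in electronic energy between the minima at the two ends of the path at M06-2X/def2-TZVP//B3LYP-D3(BJ)/def2-SVP in the gas phase that comes to -49.8 kcal/mol.

How large are the shifts of the barrier against the geometry's own level? In electronic energy in the gas phase, the change from B3LYP-D3(BJ)/def2-SVP to B3LYP/def2-SVP//B3LYP-D3(BJ)/def2-SVP moves the barrier, counted from the minimum at the reactant end of the path, by 0.6 kcal/mol, which counts as about the same. In electronic energy in the gas phase, the change from B3LYP-D3(BJ)/def2-SVP to M06-2X/def2-TZVP//B3LYP-D3(BJ)/def2-SVP moves the barrier, counted from the minimum at the reactant end of the path, by 0.8 kcal/mol, which counts as about the same.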